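What would you think on seeing `N/[CH:3]=[CH:1]\C[N:8]=[C:4]=O` asked to become `N[C@H:3]1[C:4](=O)[N:8]2C[C@@H:1]12`? The forecaster thought at once of the two rings that close in the same step. Read the drawing with me. The carbon-carbon double bond C3-C1 lies one methylene group away from the isocyanate nitrogen N8. Two new bonds are needed: C3-C4 forms, and C1-N8 forms. The reacting atoms C3, C4, N8 and C1 make a ring of four, and C1, N8 and the methylene carbon make a ring of three beside it.

How did the forecast run from there? The forecaster reasoned that a bicycle this tight would have to be paid for largely on the way up. The forecaster argued that the amino group on C3 should push electron density toward C1, so that C1 would be the natural partner of C4. The pairing asked for is the opposite one, and the forecaster concluded that the amino group would give no help to the bond at its own carbon. A high barrier was therefore expected. On the geometry, the forecaster held that C1 and N8 should already be near each other through the single methylene link, so that their bond would be the more developed of the two at the saddle point. The C3-C4 bond was expected to trail slightly and to be the longer one. The forecaster reasoned that both bonds would need to be well developed before bond making could pay for the small rings, so the transition state should come late.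

Now the calculation. Where do the two new bonds stand at the saddle point? The calculation gives C3-C4 at 1.76 Å and C1-N8 at 2.06 Å at the transition state. For reference, the finished bonds show a C3-C4 distance of 1.54 Å at the product end of the path and a C1-N8 distance of 1.53 Å. One word on terms: by bond order is meant the Wiberg bond order in the IAO basis, by charge the IAO charge, at B3LYP-D3(BJ)/def2-SVP. With that settled, the bond order of C1-N8 at the transition state, 0.30, is smaller than that of C3-C4, 0.59. In terms of progress, C3-C4 stands at 64% of its change in bond order at the transition state, and C1-N8 stands at 33% of its change in bond order. The guess that C1-N8 would be the more developed bond, with C3-C4 trailing and longer, therefore does not hold. As for the sequence, along the path C3-C4 changes before C1-N8, and the path runs in one stage. The motion across the saddle point has a single imaginary frequency of 633i cm-1, and C3-C4 makes up 80% of the stretching of the two forming bonds in the imaginary mode.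

What about the old double bonds? The calculation gives a bond order of 1.21 for C3-C1 at the transition state and a bond order of 1.40 for N8-C4.

You now need the energies, and a convention for them: unless something else is named, an energy here is an electronic energy at ωB97M-V/def2-TZVP on geometries from B3LYP-D3(BJ)/def2-SVP in the gas phase, and a barrier is counted from the minimum at the reactant end of the path. How high is the climb? The calculation gives a barrier of 60.5 kcal/mol in electronic energy above the minimum at the reactant end of the path at ωB97M-V/def2-TZVP//B3LYP-D3(BJ)/def2-SVP in the gas phase. For the whole step it gives a reaction energy of 32.9 kcal/mol in electronic energy between the minima at the two ends of the path at ωB97M-V/def2-TZVP//B3LYP-D3(BJ)/def2-SVP in the gas phase.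

Take the guesses one at a time. On the height: the blind forecast of 44.0 kcal/mol for the barrier in electronic energy above the minimum at the reactant end of the path at ωB97M-V/def2-TZVP//B3LYP-D3(BJ)/def2-SVP in the gas phase came out 16.5 kcal/mol too low. On the carbon-carbon distance: the blind forecast of 2.10 Å for C3-C4 at the transition state came out 0.34 Å too long. On the carbon-nitrogen distance: the forecast of 1.95 Å for C1-N8 came out 0.11 Å too short, which counts as a hit. On the place of the saddle point along the path: the blind forecast that the transition state would be late does not hold: this is a central transition state.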